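Start where nothing has happened yet. On one side sits carbon monoxide, `[C-:3]#[O+:9]`, a carbon C3 tied to its oxygen O9. On the other side is `[H]/N=[CH:7]\[O:8]O`: an imine carbon C7 that carries one hydrogen, is double-bonded to an imine nitrogen, and holds a hydroperoxy group through O8. The product is `[H]/N=[CH:7]\[C:3](=[O:9])[O:8]O`. Comparing the drawings, C3 ends up wedged between C7 and O8, so this is an insertion of carbon monoxide into the link between the imine carbon and the peroxy oxygen.

The bookkeeping is short. C3-C7 forms, C3-O8 forms, and C7-O8 breaks. C3, C7 and O8 make up a three-membered ring at the transition state, and O9 hangs outside that ring on C3.

Three things are open for someone who wants to know what such an insertion costs. Where along the path does the transition state lie? Do the three bonds change as one event, or does one of them run on its own schedule? And how high is the climb?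

Two conventions are needed for what comes next. On bonding, the bond orders are of Wiberg's kind, in the IAO basis and the charges are IAO charges. On energies, what follows is electronic energy at B3LYP-D3(BJ)/def2-SVP in the gas phase wherever nothing else is named, with each barrier counted from the complex of the two partners.

Now walk the path from the reactant end, watching how C3 stands relative to C7 and O8, and what is left of the bond between those two. Near the start, 2% into the stretch of the path in which the bonds change, the electronic energy at B3LYP-D3(BJ)/def2-SVP in the gas phase stands at 12.0 kcal/mol above the complex of the two partners; C3-C7 is 2.31 Å long (bond order 0.08), C3-O8 is 2.40 Å long (0.06), C7-O8 is 1.40 Å long (0.97).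

The next thing to look for is the top of the hill. In the calculation, the transition state comes at 31% of the stretch of the path in which the bonds change, and judged by how far the bond changes have come, the transition state is central. The triangle of C3, C7 and O8 is what to inspect there: 31% into the stretch of the path in which the bonds change, the electronic energy at B3LYP-D3(BJ)/def2-SVP in the gas phase stands at 57.4 kcal/mol above the complex of the two partners; C3-C7 is 1.63 Å long (bond order 0.74), C3-O8 is 1.94 Å long (0.40), C7-O8 is 1.82 Å long (0.39).

How do the two new bonds to C3 compare at that point, and how does the old bond compare with the new one to oxygen? For the new pair, at the transition state, C3-C7 is further along than C3-O8. For the two bonds at O8, C7-O8 is further along than C3-O8 at the transition state. As for the overall course, the path runs in two stages through a single transition state, with no minimum between them.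

Then the cost. The top of this path corresponds to a 57.4 kcal/mol barrier in electronic energy above the complex of the two partners at B3LYP-D3(BJ)/def2-SVP in the gas phase. A single-point energy on the same geometries yields a 65.7 kcal/mol barrier in electronic energy above the complex of the two partners at ωB97M-V/def2-TZVP//B3LYP-D3(BJ)/def2-SVP in the gas phase.

What remains is the product end, where the thing to check is the peroxy acid linkage at C3 and the distance between C7 and O8. There, 99% into the stretch of the path in which the bonds change, the electronic energy at B3LYP-D3(BJ)/def2-SVP in the gas phase stands at 2.9 kcal/mol above the complex of the two partners; C3-C7 is 1.51 Å long (bond order 0.93), C3-O8 is 1.38 Å long (0.98), C7-O8 is 2.37 Å long (0.03).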